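`F/[CH:3]=[CH:1]/[CH:6]=[CH2:2].C[C:4](C)=[CH:7]C=O`

Change the group on C3 of the diene, and what else changes from member to member along with the barrier?

Before any number, the reaction itself has to be on the table. With the fluoro member as the example, it is drawn as `F/[CH:3]=[CH:1]/[CH:6]=[CH2:2].C[C:4](C)=[CH:7]C=O>>C[C:4]1(C)[CH2:2][CH:6]=[CH:1][C@H:3](F)[C@@H:7]1C=O`. Two bonds form, C2-C4 and C3-C7, and the reacting atoms form a ring of six atoms at the transition state, in all four members alike. In the drawn product, C6-C1 rises to a double bond, while C2-C6, C1-C3 and C4-C7 each drops to a single bond.

What, then, differs between the members? The dienophile does not: `C[C:4](C)=[CH:7]C=O` serves in all four, with two methyl groups on C4 and a formyl group on C7. The diene is what varies. It is `[CH2:2]=[CH:6]/[CH:1]=[CH:3]/F` in the fluoro member, `[CH2:2]=[CH:6]/[CH:1]=[CH:3]/[N+](=O)[O-]` in the nitro member, `[CH2:2]=[CH:6]/[CH:1]=[CH:3]/Br` in the bromo member and `[CH2:2]=[CH:6]/[CH:1]=[CH:3]/Cl` in the chloro member. The varied group stands on C3, at one end of the diene, and C3 is itself a reacting atom. C2, the other end, carries hydrogens alone.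

As drawn, the members fall into two groups. The fluoro, bromo and chloro members put a single halogen atom on C3. The nitro member joins C3 to a nitrogen atom that bears two oxygens and a formal positive charge.

A sceptic has three things to ask in turn: how high each barrier stands, whether the reaction energy goes with it, and what the transition state looks like. The energies need their terms stated: what follows is electronic energy at ωB97M-V/def2-TZVP on geometries from B3LYP-D3(BJ)/def2-SVP in the gas phase, with each barrier counted from the separated molecules, wherever nothing else is named.

How high is the barrier, then? The calculation ranks the members in rising order of the barrier in electronic energy above the separated molecules at ωB97M-V/def2-TZVP//B3LYP-D3(BJ)/def2-SVP in the gas phase: the nitro member, 20.9 kcal/mol, and the bromo member, 21.2 kcal/mol, and the chloro member, 21.2 kcal/mol, and the fluoro member, 21.2 kcal/mol, about the same. How wide is that spread? It comes out as a range of 0.3 kcal/mol between the lowest and the highest value of the barrier in electronic energy above the separated molecules at ωB97M-V/def2-TZVP//B3LYP-D3(BJ)/def2-SVP in the gas phase in the series.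

Does the reaction energy change from member to member along with the barrier? Each member has to be asked separately. For the fluoro member the calculation arrives at a reaction energy of -42.1 kcal/mol in electronic energy between the separate, relaxed molecules of the two sides at ωB97M-V/def2-TZVP//B3LYP-D3(BJ)/def2-SVP in the gas phase for the fluoro member. The nitro diene gives a reaction energy of -41.3 kcal/mol in electronic energy between the separate, relaxed molecules of the two sides at ωB97M-V/def2-TZVP//B3LYP-D3(BJ)/def2-SVP in the gas phase for the nitro member. Next stands a reaction energy of -43.0 kcal/mol in electronic energy between the separate, relaxed molecules of the two sides at ωB97M-V/def2-TZVP//B3LYP-D3(BJ)/def2-SVP in the gas phase for the bromo member. The chloro diene gives a reaction energy of -42.3 kcal/mol in electronic energy between the separate, relaxed molecules of the two sides at ωB97M-V/def2-TZVP//B3LYP-D3(BJ)/def2-SVP in the gas phase for the chloro member.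

Next comes the structure at the saddle point, and with it a second definition: by bond order is meant the Wiberg bond order in the IAO basis, by charge the IAO charge, at B3LYP-D3(BJ)/def2-SVP. How far along the path does that structure stand? The transition state is early in all four members.

Which of the two new bonds has come further? In the calculation, C2-C4 is further along than C3-C7 at the transition state of the fluoro member, and at the transition state of the nitro member, C3-C7 is less advanced than C2-C4. For the remaining pair, at the transition state of the bromo member, C2-C4 is further along than C3-C7, and at the transition state of the chloro member, C3-C7 is less advanced than C2-C4.

A claim of that kind deserves distances. The optimised geometries supply them: in rising order of the length of C2-C4 at the transition state: the bromo member, 2.04 Å, and the chloro member, 2.04 Å, about the same; the nitro member, 2.08 Å, and the fluoro member, 2.09 Å, about the same. And what of C3-C7, the bond that forms at the atom carrying the varied group? The saddle points show C3-C7 measuring 2.44 Å at the transition state of the fluoro member and C3-C7 measuring 2.40 Å at the transition state of the nitro member. Beside them stand C3-C7 measuring 2.48 Å at the transition state of the bromo member and C3-C7 measuring 2.47 Å at the transition state of the chloro member.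

Charge is the last thing to ask about, and the place to look is the atom that carries the varied group. What does C3 hold in each member? The calculation lists the members in rising order of the charge on C3 at the transition state: the bromo member, -0.18 e; the chloro member, -0.13 e; the nitro member, -0.09 e; the fluoro member, 0.19 e. And what of C7, the atom that C3 meets in the new bond? Here the calculation has the members in rising order of the charge on C7 at the transition state: the fluoro member, -0.22 e, and the bromo member, -0.20 e, and the chloro member, -0.20 e, about the same; the nitro member, -0.17 e.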